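Let us begin with what stands on the board, the reaction of the oxazol-2-yl member as drawn: `C[CH2:9][OH:3].CC(C)(c1ncco1)[CH:7]=[O:5]>>C[CH:9]=[O:3].CC(C)(c1ncco1)[CH2:7][OH:5]`. Ethanol, `C[CH2:9][OH:3]`, gives its hydrogens to the aldehyde `CC(C)([CH:7]=[O:5])c1ncco1`, and in the methoxy member the aldehyde is `COC(C)(C)[CH:7]=[O:5]`. We read off the labels. C7 is the carbonyl carbon and O5 its oxygen, while C9 carries H9 and O3 carries H3. H9-C9 breaks and H9-C7 forms. O3-H3 breaks and H3-O5 forms. C9-O3 rises to a double bond and C7-O5 drops to a single bond.

Now the one change. It sits on the quaternary carbon next to C7, and that carbon stands on neither list of reacting atoms. In one member this carbon bears a methoxy group, attached through its oxygen. In the other it bears an oxazol-2-yl ring, attached through the ring carbon between nitrogen and oxygen.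

What would we have said from the structures alone? The forecaster reasoned that anything making C7 more electron-poor should lower the barrier. The forecaster argued that a methoxy oxygen on the carbon next to C7 would be a strong inductive acceptor. The forecaster expected the oxazol-2-yl ring to withdraw more weakly through one more bond. The forecaster concluded that the methoxy member would have the lower barrier, and it guessed a figure for the gap.

Unless something else is named, an energy here is an electronic energy at ωB97M-V/def2-TZVP on geometries from B3LYP-D3(BJ)/def2-SVP in the gas phase and a barrier is counted from the separated molecules. Now the two barriers. The blind forecast that the methoxy member would have the lower barrier does not hold: the barrier in electronic energy above the separated molecules at ωB97M-V/def2-TZVP//B3LYP-D3(BJ)/def2-SVP in the gas phase for the methoxy member, 25.7 kcal/mol, is higher than that for the oxazol-2-yl member, 24.4 kcal/mol. In the calculation, the barrier in electronic energy above the separated molecules at ωB97M-V/def2-TZVP//B3LYP-D3(BJ)/def2-SVP in the gas phase of the oxazol-2-yl member lies 1.3 kcal/mol below that of the methoxy member. The blind forecast of 1.5 kcal/mol for the gap by which the methoxy member would lie below the other, both barriers taken in electronic energy above the separated molecules at ωB97M-V/def2-TZVP//B3LYP-D3(BJ)/def2-SVP in the gas phase, came out 2.8 kcal/mol too large.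

We turn to the transition states. The bond orders are of Wiberg's kind, in the IAO basis, at B3LYP-D3(BJ)/def2-SVP. The changed group stands next to C7. The bonds to look at now are H9-C7 and H9-C9, the pair that shares H9. H9-C9 and H9-C7 are about equally far along at the transition state of the oxazol-2-yl member. Then the pair that shares H3: at the transition state of the oxazol-2-yl member, H3-O5 and O3-H3 are about equally far along.

Now the methoxy member, with all four bonds in view. H9-C7, H3-O5, H9-C9 and O3-H3 are about equally far along at the transition state of the methoxy member. Setting the two members side by side, the two members are about the same in the mean share of their change in bond order that the four forming and breaking bonds have made, the share of its change in bond order that H9-C7 has made, the share of its change in bond order that H3-O5 has made, the share of its change in bond order that H9-C9 has made, the share of its change in bond order that O3-H3 has made and the synchronicity, all at the transition state. The transition state is central in both members.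

And where does the step end? The reaction energy in electronic energy between the separate, relaxed molecules of the two sides at ωB97M-V/def2-TZVP//B3LYP-D3(BJ)/def2-SVP in the gas phase for the methoxy member, -3.4 kcal/mol, is higher than that for the oxazol-2-yl member, -5.5 kcal/mol.

The calculation has one more pair of barriers for us to read. The barrier in electronic energy above the separated molecules at B3LYP-D3(BJ)/def2-SVP in the gas phase for the methoxy member, 16.6 kcal/mol, and that for the oxazol-2-yl member, 15.9 kcal/mol, are about the same.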